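Let's look at what sits on the reacting atoms. In `CO[c:6]1o[cH:4][cH:8][cH:5]1` the methoxy group stands on C6, and C6 is bonded to the ring oxygen and to C5. The other carbon beside the ring oxygen, C4, carries a hydrogen and is bonded to C8. In `C/[N:3]=[CH:9]/C1CC1` the imine carbon C9 carries the cyclopropyl group and a hydrogen, and N3 carries the methyl group.

We have two ring ends, C4 and C6, and two imine ends, C9 and N3, and they can pair in two ways. In the meta paths C4-C9 and C6-N3 form, and we draw that as `CO[c:6]1o[cH:4][cH:8][cH:5]1.C/[N:3]=[CH:9]/C1CC1>>CO[C@@:6]12O[C@@H:4]([CH:8]=[CH:5]1)[C@H:9](C1CC1)[N:3]2C`. In the ortho paths C6-C9 and C4-N3 form, which we draw as `CO[c:6]1o[cH:4][cH:8][cH:5]1.C/[N:3]=[CH:9]/C1CC1>>CO[C@:6]12O[C@H:4]([CH:8]=[CH:5]1)[N:3](C)[C@H:9]2C1CC1`. Either way two bonds form, and the reacting atoms make a ring of six atoms at the transition state. C9-N3 drops to a single bond, C8-C5 rises to a double bond, and C4-C8 and C5-C6 drop to single bonds. Each pairing then comes in two forms with identical bonds, and these go by name, endo and exo, with the cyclopropyl group as the reference group. That leaves us four paths on the board: exo meta, exo ortho, endo ortho and endo meta.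

What would one say from the structures alone? The forecaster reasoned that the methoxy group on C6 would concentrate the largest frontier coefficient at C4. It expected C4 to pair with C9 as the electrophilic end of the imine, and it expected N3 to close onto C6. The forecaster judged that this meta arrangement should lie clearly below ortho. It argued that C6 would be a mismatched partner for C9 in the ortho paths. The forecaster reasoned that the cyclopropyl group would offer no attraction in an endo placement, and it expected exo below endo within each regiochemistry. The forecaster expected that the barriers would rise from exo meta through endo meta and exo ortho to endo ortho.

Energies next: what follows is electronic energy at ωB97M-V/def2-TZVP on geometries from B3LYP-D3(BJ)/def2-SVP in the gas phase, with each barrier counted from the separated molecules, wherever nothing else is named. The blind forecast that the barriers would rise in the order the exo meta path, the endo meta path, the exo ortho path and the endo ortho path holds as far as the calculation tells them apart: in rising order of the barrier in electronic energy above the separated molecules at ωB97M-V/def2-TZVP//B3LYP-D3(BJ)/def2-SVP in the gas phase: the exo meta path, 22.5 kcal/mol; the endo meta path, 27.9 kcal/mol; the exo ortho path, 31.4 kcal/mol, and the endo ortho path, 31.6 kcal/mol, about the same.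

Let's set the two meta paths side by side, with C4-C9 and C6-N3 in both. The barrier in electronic energy above the separated molecules at ωB97M-V/def2-TZVP//B3LYP-D3(BJ)/def2-SVP in the gas phase of the exo meta path lies 5.4 kcal/mol below that of the endo meta path. For that pair, the exo meta path is favoured over the endo meta path, of the paths computed. Beside them we write a 19.4 kcal/mol barrier in electronic energy above the separated molecules at B3LYP-D3(BJ)/def2-SVP in the gas phase on the exo meta path and a 25.4 kcal/mol barrier in electronic energy above the separated molecules at B3LYP-D3(BJ)/def2-SVP in the gas phase on the endo meta path.

Now we go to the saddle points themselves. A word on our yardstick: the bond orders are of Wiberg's kind, in the IAO basis, at B3LYP-D3(BJ)/def2-SVP. Where along the path do these saddle points sit? The transition state is central in all four paths.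

We take the new bonds path by path, in the order of our list. C4-C9 has made 53% of its change in bond order at the transition state of the exo meta path, and C6-N3 has made 40% of its change in bond order. The ortho pairing brings the other two bonds: C6-C9 has made 45% of its change in bond order at the transition state of the exo ortho path, and C4-N3 has made 53% of its change in bond order. Its endo form makes those same two bonds: C6-C9 has made 50% of its change in bond order at the transition state of the endo ortho path, and C4-N3 has made 47% of its change in bond order. For that saddle point the calculation adds that at the transition state of the endo ortho path, C6-C9 and C4-N3 are about equally far along. The endo form of the meta pairing comes next: C4-C9 has made 60% of its change in bond order at the transition state of the endo meta path, and C6-N3 has made 36% of its change in bond order.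

How evenly do the two bonds move across the four paths? In rising order of the synchronicity at the transition state: the endo meta path, 0.75; the exo meta path, 0.85; the exo ortho path, 0.92, and the endo ortho path, 0.96, about the same.

Now we turn to the other end of each path, the four products. In rising order of the reaction energy in electronic energy between the separate, relaxed molecules of the two sides at ωB97M-V/def2-TZVP//B3LYP-D3(BJ)/def2-SVP in the gas phase: the exo meta path, -9.0 kcal/mol; the endo meta path, -6.9 kcal/mol; the endo ortho path, -5.8 kcal/mol, and the exo ortho path, -5.2 kcal/mol, about the same.

Does the reaction energy go along with the barrier here?

Among the four paths, in every pair that differs in both, the lower barrier in electronic energy above the separated molecules at ωB97M-V/def2-TZVP//B3LYP-D3(BJ)/def2-SVP in the gas phase goes with the lower reaction energy between the separate, relaxed molecules of the two sides.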